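`C[C:3]#[N+:4][C-:2](C1CCCC1)[CH:5]=[CH2:8]`

Methyl on C3, cyclopentyl on C2, and a vinyl group on C2 as well, with C5 as its inner carbon and C8 as its terminal methylene: those are the groups around the reacting atoms in `C[C:3]#[N+:4][C-:2](C1CCCC1)[CH:5]=[CH2:8]>>C[C:3]1=[N:4][C:2](C2CCCC2)=[CH:5][CH2:8]1`. The reactant is an open chain, running C3, N4, C2, C5, C8. C3 is triple-bonded to N4, which carries the formal positive charge, and N4 is singly bonded to C2, which carries the formal negative charge. C5 and C8 are doubly bonded; C5 has one hydrogen and C8 has two. C3 and C8 are the two ends of the chain.

The ends meet: C3-C8 forms. C5-C8 drops to a single bond, and C2-C5 rises to a double bond. The product is a neutral five-membered ring. C3 now bears a double bond to N4 alongside its new link to C8, C8 is a ring methylene, and C2 and C5 share the ring's carbon-carbon double bond.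

A card (the numbers of one class's reactions, counted together) of this reaction's class rests on 42 reactions that we have computed ourselves; each is, as drawn, a 1,5-electrocyclisation of a C-vinyl nitrile ylide; without exception they start from a C-vinyl nitrile ylide with methyl on the nitrile carbon and a second group on the carbanion carbon. At ωB97M-V/def2-TZVP//B3LYP-D3(BJ)/def2-SVP in the gas phase, all energies are electronic; a barrier counts from the minimum at the reactant end of the path. On the card the middle eight tenths of the barriers run from 7.8 kcal/mol to 9.3 kcal/mol, around a median of 8.9 kcal/mol. For a member left out, the estimate by the others' median lies 0.4 kcal/mol from its calculated barrier on the mean; it comes within two kcal/mol for 98% of the members. The card's estimate for this reaction, made without it, comes to 8.9 kcal/mol. This reaction's calculated barrier is 8.8 kcal/mol. The range of eight in ten of the card's barriers has this one inside it. The estimate came out 0.1 kcal/mol too high, a miss smaller than the card's mean error of 0.4 kcal/mol. At the saddle point, the card has C3-C8 between 2.41 Å and 2.47 Å in eight of ten reactions and estimates 2.43 Å; calculated: 2.45 Å.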